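What do the frontier orbitals of the two molecules offer before anything else happens? The reaction as drawn is `N#C[C:1]#[N+:7][O-:5].c1ccc(/[CH:9]=[N:6]/C2CC2)cc1>>N#C[C:1]1=[N:7][O:5][C@@H:9](c2ccccc2)[N:6]1C1CC1`. Here partner A is `N#C[C:1]#[N+:7][O-:5]`, which bears C1, O5 and N7, and partner B is `[CH:9](=[N:6]\C1CC1)/c1ccccc1`, which bears N6 and C9. Partner A brings the HOMO of partner A at -8.4 eV at B3LYP-D3(BJ)/def2-SVP and the LUMO of partner A at -2.3 eV at B3LYP-D3(BJ)/def2-SVP. Partner B brings the HOMO of partner B at -6.4 eV at B3LYP-D3(BJ)/def2-SVP and the LUMO of partner B at -1.3 eV at B3LYP-D3(BJ)/def2-SVP.

Which pairing of a HOMO on one partner with a LUMO on the other lies closer in energy? The gap from the HOMO of partner A to the LUMO of partner B at B3LYP-D3(BJ)/def2-SVP, 7.1 eV, is larger than the gap from the HOMO of partner B to the LUMO of partner A at B3LYP-D3(BJ)/def2-SVP, 4.1 eV.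

As drawn, from left to right, this step is a 1,3-dipolar cycloaddition of a nitrile oxide to an imine.

The drawn structures tell what has to change. C1 carries the cyano group and is joined to N7, which is joined to O5. N6 carries the cyclopropyl ring and is double-bonded to C9, which carries the phenyl ring and one hydrogen. Two bonds form, C1-N6 and O5-C9, so a ring of five atoms closes: C1, N7, O5, C9 and N6. N6-C9 drops to a single bond, and C1-N7, drawn triple on the left, is drawn double on the right. Does one new bond run ahead of the other, or do both grow at one pace?

How far apart are the reacting atoms at the saddle point? The optimised structure has lengths of 1.99 Å for C1-N6 and 2.59 Å for O5-C9 at the transition state. The closed ring has a C1-N6 distance of 1.39 Å at the product end of the path and an O5-C9 distance of 1.44 Å.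

Which of the two new bonds has come further? For this question, charges are IAO charges and bond orders are Wiberg bond orders in the IAO basis, at B3LYP-D3(BJ)/def2-SVP. The bond order of C1-N6 at the transition state, 0.35, is larger than that of O5-C9, 0.12. C1-N6 stands at 31% of its change in bond order at the transition state, and O5-C9 stands at 12% of its change in bond order. C1-N6 is further along than O5-C9 at the transition state.

And the bonds C1-N7, N6-C9 and N7-O5? At that same point the calculation has a bond order of 1.94 for C1-N7 at the transition state, a bond order of 1.64 for N6-C9 and a bond order of 1.44 for N7-O5.

Where between reactant and product does this point lie? On average the two forming bonds stand at 22% of their change in bond order, and this is an early transition state.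

Which partner gives electrons on the way there? Partner B has given up 0.18 e of charge at the transition state, and partner A has taken up 0.18 e of charge at the transition state. Along the path we meet N6 with a charge of -0.28 e at the reactant end of the path and then N6 with a charge of -0.21 e at the transition state. At the oxygen end we meet O5 with a charge of -0.28 e at the reactant end of the path and then O5 with a charge of -0.33 e at the transition state.

What does it cost to bend each partner into its shape at the saddle point? From here on, energies are given in electronic energy at ωB97M-V/def2-TZVP//B3LYP-D3(BJ)/def2-SVP in the gas phase and a barrier is counted from the separated molecules, unless something else is named. The electronic distortion energy of partner B at B3LYP-D3(BJ)/def2-SVP in the gas phase, 3.1 kcal/mol, is smaller than that of partner A, 21.0 kcal/mol. Against this cost stands an electronic interaction energy of -17.1 kcal/mol between the two distorted partners at the transition state at B3LYP-D3(BJ)/def2-SVP in the gas phase.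

How high is the pass, and where does the step end? The calculation gives a barrier of 9.5 kcal/mol at ωB97M-V/def2-TZVP//B3LYP-D3(BJ)/def2-SVP in the gas phase, in electronic energy, above the separated molecules. The step closes with a -44.3 kcal/mol reaction energy at ωB97M-V/def2-TZVP//B3LYP-D3(BJ)/def2-SVP in the gas phase, in electronic energy, between the separate, relaxed molecules of the two sides.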